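The bond that has to break in `C[C:9]1(C)[O:4][CH:3]=[C:8]1C=O>>C[C:9](C)=[C:8](C=O)[CH:3]=[O:4]` is O4-C9, and no bond forms between atoms that stand apart on the left-hand side. As drawn, from left to right, this step is a four-electron ring opening of a 2H-oxete. The reactant `C[C:9]1(C)[O:4][CH:3]=[C:8]1C=O` is a four-membered ring of one oxygen and three carbons, with one double bond in the ring. The breaking bond joins the ring oxygen O4 to C9, a carbon that carries two methyl groups. The drawn double bond of the ring lies between C3, which carries a hydrogen, and C8, which carries an aldehyde group. The product `C[C:9](C)=[C:8](C=O)[CH:3]=[O:4]` is an open chain, and the two sides are isomers. With O4-C9 gone, O4-C3 rises to a double bond, so C3 and O4 make up a new aldehyde group. C3-C8 drops to a single bond, which leaves C8 bearing two aldehyde groups. C8-C9 rises to a double bond, and the two methyl groups now stand on one end of that new alkene. In this class one molecule becomes another; both reaction energies are taken between the reactant and the product, each at its lowest located minimum, the reactant side's energy being taken off the product side's; a single level serves throughout, B3LYP-D3(BJ)/def2-SVP in the gas phase, for geometries and harmonic frequencies too. The correction of this step is -1.0 kcal/mol: its reaction energy is -18.8 kcal/mol in electronic energy and -19.8 kcal/mol with zero-point energy. Zero-point energy is what vibrations hold even at absolute zero; as many molecules leave as entered, and what changes is how stiff the vibrations are. Whatever the class, over 14,077 computed steps in which one molecule becomes another, the largest with 26 non-hydrogen atoms, around a median of 0.0 kcal/mol, four in five of the corrections lie from -0.9 kcal/mol to +1.8 kcal/mol; so a step of no known class is estimated by its electronic reaction energy unchanged, with 1.8 kcal/mol as the margin. For the 319 steps counted in this class alone the correction has a median of -0.5 kcal/mol and spans -0.9 kcal/mol to -0.2 kcal/mol in four cases of five; the step told here stands under that range. For a further step of the class: take 0.5 kcal/mol off its electronic reaction energy to obtain the one with zero-point energy; margin 0.4 kcal/mol (how far that range reaches from its median); such a margin covers the correction alone and says nothing of how accurate either reaction energy is. Here the rule by the count of molecules leaves -18.8 kcal/mol as it stands, and the calculation gives -19.8 kcal/mol: a gap of 1.0 kcal/mol, inside that rule's margin of 1.8 kcal/mol. With the class known, -18.8 kcal/mol less 0.5 kcal/mol comes to -19.3 kcal/mol, which leaves 0.5 kcal/mol to the computed -19.8 kcal/mol, outside the class's margin of 0.4 kcal/mol; of the two the class's rule lands nearer.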